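`C=[CH:9][C:5](=O)[C:6]#[C:2]C`

In the reactant, the carbonyl carbon C5 carries two carbon substituents: a vinyl group, attached through C9, and an alkyne, attached through C6. The far alkyne carbon C2 bears a methyl group. The reaction as drawn is `C=[CH:9][C:5](=O)[C:6]#[C:2]C>>C=[CH:9][C:2](C)=[C:6]=[C:5]=O`. One bond forms and one breaks: C9-C2 forms and C5-C9 breaks, so the vinyl group moves from C5 to C2. In the product as drawn, C5-C6 rises to a double bond and C6-C2 is a double bond where the reactant has a triple one, which leaves C5 doubly bonded to both C6 and oxygen.

What should such a shift cost? The forecaster reasoned that a thermal shift of a carbon group across three atoms would have no easy orbital pathway. It expected C9 to bridge C5 and C2 during a reorganization of the alkyne and carbonyl pi bonds. It expected a costly step because rupture at a carbonyl carbon would come with weak compensating bond formation. The forecaster thought the product less stable than the reactant, and it concluded that the transition state would be late. The forecaster expected C5-C9 to lengthen ahead of the formation of C9-C2, since the vinyl group should first loosen from C5 and swing over. It also expected a single concerted stage with no intermediate.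

The discussion now turns to the path itself. Unless something else is named, an energy here is an electronic energy at B3LYP-D3(BJ)/def2-SVP in the gas phase, and a barrier is counted from the minimum at the reactant end of the path. By bond order is meant the Wiberg bond order in the IAO basis. The atoms to watch are C9, C5 and C2. At 50% of the stretch of the path in which the bonds change the electronic energy at B3LYP-D3(BJ)/def2-SVP in the gas phase is 88.9 kcal/mol above the minimum at the reactant end of the path, with C9-C2 at 1.87 Å (bond order 0.45), C5-C9 at 1.75 Å (0.62).

Where does the transition state lie? The transition state comes at 51% of the stretch of the path in which the bonds change. The blind forecast that the transition state would be late does not hold: judged by how far the bond changes have come at the transition state, 43% on average (under 40% early, over 60% late), the transition state is central; the per cent of the stretch says where it lies on the way, which is another measure.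

Do C5-C9 and C9-C2 change together or one after the other? At the transition state, C5-C9 and C9-C2 are about equally far along. Along the stretch, C9-C2 reaches half of its change at 54% of the stretch of the path in which the bonds change, and C5-C9 reaches half of its change at 53% of that stretch. The blind forecast that C5-C9 would change before C9-C2 along the path stays open: the calculation does not settle it. As for the shape of the path, the forecast that the path would run in one stage holds: the path runs in one stage.

How high is the barrier? The calculation gives a barrier of 87.3 kcal/mol in electronic energy above the minimum at the reactant end of the path at ωB97M-V/def2-TZVP//B3LYP-D3(BJ)/def2-SVP in the gas phase. Beside it stands a barrier of 89.1 kcal/mol in electronic energy above the minimum at the reactant end of the path at B3LYP-D3(BJ)/def2-SVP in the gas phase. The blind forecast of 47.0 kcal/mol for the barrier in electronic energy above the minimum at the reactant end of the path at B3LYP-D3(BJ)/def2-SVP in the gas phase lies 42.1 kcal/mol under the calculated value.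

On the far side of the saddle point, the bonds to read are again C9-C2 and C5-C9. At 96% of the stretch of the path in which the bonds change the electronic energy at B3LYP-D3(BJ)/def2-SVP in the gas phase is 27.2 kcal/mol above the minimum at the reactant end of the path, with C9-C2 at 1.51 Å (bond order 1.00), C5-C9 at 2.28 Å (0.05). The point at 96% of that stretch is not the path's end: its energy stands 29.9 kcal/mol above the minimum at the product end of the path. The step comes with a reaction energy of -2.7 kcal/mol in electronic energy between the minima at the two ends of the path at B3LYP-D3(BJ)/def2-SVP in the gas phase. For steps of this kind the more reliable ωB97M-V/def2-TZVP puts the reaction energy about 4 kcal/mol higher than B3LYP-D3(BJ)/def2-SVP does, which would make it about +1 kcal/mol for this step. In electronic energy the step then lies too near zero to be called uphill or downhill.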